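Two bonds are at stake in `C/C=[C:4](N)\[C:6]([OH:5])=[C:2](/N)O>>[H]/[O+:5]=[C-:6]\[C:2](N)(O)/[C:4](N)=C\C`: C2-C4 has to be made and C6-C4 has to be broken. The class of this step gathers steps that start from one molecule, drawn from a public data set and recomputed alike, in each of which, as here, a carbon-carbon bond forms, a carbon-carbon bond breaks, a carbon-oxygen single bond becomes a double bond and a carbon-carbon double bond becomes a single bond. Of a structure only the changing bonds, and which of them have an atom in common, decide on membership; 10 non-hydrogen atoms is the largest member's size. The reactant is an uncharged, open-chain conjugated diene with five carbons in its backbone. A methyl group stands on a carbon that bears one hydrogen, and that carbon is joined by a double bond to C4. C4 carries an amino group and is joined by a single bond to C6. C6 carries the hydroxyl oxygen O5 and is joined by a double bond to C2, the terminal carbon of the chain, which bears an amino group and a hydroxyl group of its own. C4 shifts from C6 to the neighbouring C2, taking its amino group and its alkene arm with it. In the same step C6-O5 rises to a double bond and C6-C2 drops to a single bond. At the saddle point C2, C4 and C6 form a three-membered ring, and O5 lies outside it. New in the product is a branch point at C2, which now has four single bonds: to its amino group, its hydroxyl group, C4 and C6. C6 has two neighbours, C2 and O5, and carries a formal negative charge, while O5, with its hydrogen, carries a formal positive charge. Geometries from B3LYP-D3(BJ)/def2-SVP; on them electronic energies in the gas phase, barriers from the minimum at the reactant end of the path. From M06-2X/def2-TZVP to ωB97M-V/def2-TZVP this step's barrier goes from 67.9 kcal/mol to 66.2 kcal/mol: by -1.7 kcal/mol. Over 73 steps of the class, computed alike, that change has a median of -1.0 kcal/mol; its middle eight tenths run from -1.7 kcal/mol to 0.0 kcal/mol: this step lies at the lower edge of that span. What carries over to a next step computed alike is the barrier at M06-2X/def2-TZVP plus the class's median, with an allowance of 1.0 kcal/mol, as an estimate of the barrier at ωB97M-V/def2-TZVP: in the class itself that held for eight of ten or more of the steps. Taken as it is, this step's barrier at M06-2X/def2-TZVP misses the one at ωB97M-V/def2-TZVP by 1.7 kcal/mol; the class's median added gives a sum of 66.9 kcal/mol, 0.7 kcal/mol away: within the allowance. This step is itself among the 73 steps counted.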